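Groups at the reacting atoms, read off the drawing `O=C(C(F)(F)F)[C:9]#[N+:8][S-:7].COC[C:2]#[N:4]>>COC[c:2]1[s:7][n:8][c:9](C(=O)C(F)(F)F)[n:4]1`: in the first molecule, C9 carries a trifluoroacetyl group, a carbonyl bearing a trifluoromethyl group, and is drawn triple-bonded to N8. N8 has the formal plus charge, and S7, the terminal atom on N8, has the formal minus charge. The second molecule is methoxyacetonitrile: C2 carries a methoxymethyl group, its methylene directly on C2, and N4 is the bare end of the cyano group. The step drawn here, read from left to right, is a 1,3-dipolar cycloaddition of a nitrile sulfide to a cyano group. Two bonds form: C9-N4 joins the carbon end of the nitrile sulfide to the cyano nitrogen, and S7-C2 joins the sulfur end to the cyano carbon. C9-N8 and N4-C2 are each drawn triple in the reactants and stand as ring bonds in the product. New in `COC[c:2]1[n:4][c:9](C(=O)C(F)(F)F)[n:8][s:7]1` is a five-membered ring of C2, S7, N8, C9 and N4, drawn with no formal charges. C9 now bears N4, N8 and the trifluoroacetyl group; C2 bears S7, N4 and the methoxymethyl group. Barriers from the separated molecules, in electronic energy, in the gas phase, on geometries optimised at B3LYP-D3(BJ)/def2-SVP. From B3LYP/def2-SVP to B3LYP-D3(BJ)/def2-SVP this step's barrier goes from 9.0 kcal/mol to 2.0 kcal/mol: by -7.0 kcal/mol. The moves of 38 steps computed alike in its class have the median -6.5 kcal/mol; eight of ten moves range from -7.1 kcal/mol to -5.6 kcal/mol: this step lies inside that span. For a next step of this class computed alike, add the class's median to its barrier at B3LYP/def2-SVP and allow 0.9 kcal/mol either way for the barrier at B3LYP-D3(BJ)/def2-SVP: among the steps counted the allowance covered eight of ten or more. If nothing is added, this step's barrier at B3LYP/def2-SVP is 7.0 kcal/mol off the one at B3LYP-D3(BJ)/def2-SVP; adding the median gives 2.5 kcal/mol and leaves 0.5 kcal/mol: within the allowance. This step is itself among the 38 steps counted.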